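Two bonds have to be made in `COC/[C:9](C)=[S+:4]/[O-:5].c1coc([C:3]#[CH:8])n1>>COC[C@:9]1(C)[S:4][O:5][C:3](c2ncco2)=[CH:8]1`: C9-C8 forms and O5-C3 forms. As drawn, from left to right, this step is a 1,3-dipolar cycloaddition of a sulfine (a thiocarbonyl oxide) to an alkyne.

What are you looking at on the left? The sulfine is built around C9. That carbon carries a methyl group, a methoxymethyl group and a double bond to S4. S4 bears the formal plus charge and holds O5, which bears the formal minus charge, by a single bond. Across the double bond, O5 stands trans to the methoxymethyl group and cis to the methyl group. And the partner? It is a terminal alkyne: C8 bears one hydrogen and a triple bond to C3, and C3 bears an oxazole ring, five atoms with one oxygen and one nitrogen, joined through the ring carbon between those two heteroatoms.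

Which end meets which? C8, the alkyne carbon with the hydrogen, joins C9, the carbon end of the sulfine. C3, the alkyne carbon with the oxazole ring, joins O5, the oxygen end. What of the bonds already there? C9-S4 drops to a single bond. C8-C3 goes from triple in the alkyne to double in the product. S4-O5 is drawn as a single bond on both sides, and the formal charges on S4 and O5 are gone from the drawing of the product.

What is new in the product? A five-membered ring with sulfur and oxygen side by side, and at C9 a stereocentre, drawn in one configuration, with four single bonds: to the methyl group, the methoxymethyl group, S4 and C8.

Counted from the separated molecules: electronic energies, gas phase, geometries from B3LYP-D3(BJ)/def2-SVP throughout. +7.8 kcal/mol: by so much this step's barrier moves from B3LYP-D3(BJ)/def2-SVP, 12.4 kcal/mol, to B3LYP-D3(BJ)/def2-TZVP, 20.2 kcal/mol. The 511 steps of its class computed alike show +8.2 kcal/mol in the median for that change, eight of ten between +6.9 kcal/mol and +9.8 kcal/mol: this step lies inside that span. What to allow for on a next step of this class computed alike: 1.6 kcal/mol around the barrier at B3LYP-D3(BJ)/def2-SVP with the class's median added, as in eight of ten or more of these steps. Held against this step: the sum, 20.6 kcal/mol, lies 0.4 kcal/mol from the barrier at B3LYP-D3(BJ)/def2-TZVP, 20.2 kcal/mol: inside the allowance.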